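A forecaster could see the structures, the bonds that change, the level of theory and the medium, and could see no computed number of any kind. The reaction as drawn is `C/[N:8]=[C:4](C)/[CH:3]=[C:1](/c1cc(F)cc(F)c1)[CH3:5]>>C[NH:8]/[C:4](C)=[CH:3]\[C:1](c1cc(F)cc(F)c1)=[CH2:5]`. As drawn, from left to right, this step is a [1,5] sigmatropic shift of hydrogen from a methyl group, cis to the imine carbon and facing the lone pair of nitrogen, to the nitrogen of a 1-azadiene, giving a dienamine. N8 carries a methyl group and is doubly bonded to C4. C4 carries a second methyl group and is joined to C3, and C3 is doubly bonded to C1. C1 carries the difluorophenyl ring and the methyl carbon C5, and H5 is one of the hydrogens on C5. On going to the product, H5-N8 forms and H5-C5 breaks. C5-C1 rises to a double bond, C3-C4 rises to a double bond, C1-C3 drops to a single bond and C4-N8 drops to a single bond.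

The forecaster reasoned that the hydrogen would cross in one concerted shift with no intermediate. The forecaster pictured N8, C4, C3, C1, C5 and H5 in a cyclic arrangement at the saddle point. The chain would have to bend into a near-coplanar U shape, which would cost some conjugation in the azadiene. Nitrogen was expected to be a better acceptor of hydrogen than a carbon terminus, since its lone pair and greater electronegativity should stabilise the partly transferred hydrogen. The barrier should therefore sit below that of an all-carbon shift. The forecaster thought the difluorophenyl ring would help C5 give up the hydrogen, and that the methyl groups on C4 and N8 would mostly be spectators. The forecaster argued that a shift between atoms of similar basicity would be roughly symmetric. Both bonds to H5 were expected to be stretched at the saddle point, with H5-N8 the shorter because nitrogen-hydrogen bonds should be intrinsically shorter. The transition state should therefore be central.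

For the energies, unless something else is named, an energy here is an electronic energy at ωB97M-V/def2-TZVP on geometries from B3LYP-D3(BJ)/def2-SVP in the gas phase and a barrier is counted from the minimum at the reactant end of the path. The calculation gives the step a barrier that comes to 27.2 kcal/mol in electronic energy above the minimum at the reactant end of the path at ωB97M-V/def2-TZVP//B3LYP-D3(BJ)/def2-SVP in the gas phase. The blind forecast of 34.0 kcal/mol for the barrier in electronic energy above the minimum at the reactant end of the path at ωB97M-V/def2-TZVP//B3LYP-D3(BJ)/def2-SVP in the gas phase came out 6.8 kcal/mol too high. The overall step carries a 2.3 kcal/mol reaction energy in electronic energy between the minima at the two ends of the path at ωB97M-V/def2-TZVP//B3LYP-D3(BJ)/def2-SVP in the gas phase.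

The geometry starts at the methyl group, where the calculation has H5-C5 measuring 1.10 Å at the reactant end of the path. Next comes H5-C5 measuring 1.39 Å at the transition state. The forecast of 1.40 Å for H5-C5 came out 0.01 Å too long, which counts as a hit. On the nitrogen side, the computed geometry has H5-N8 measuring 1.32 Å. The forecast of 1.33 Å for H5-N8 came out 0.01 Å too long, which counts as a hit. The product has H5-N8 measuring 1.02 Å at the product end of the path.

The electrons can be followed as well, and by bond order is meant the Wiberg bond order in the IAO basis, by charge the IAO charge, at B3LYP-D3(BJ)/def2-SVP. Along the chain, the saddle point carries a bond order of 1.29 for C5-C1 at the transition state and a bond order of 1.30 for C3-C4. The two remaining chain bonds show a bond order of 1.45 for C1-C3 and a bond order of 1.51 for C4-N8. The moving hydrogen goes from H5 with a charge of 0.14 e at the reactant end of the path to H5 with a charge of 0.21 e at the transition state. The methyl carbon goes from C5 with a charge of -0.40 e at the reactant end of the path to C5 with a charge of -0.47 e at the transition state. The nitrogen goes from N8 with a charge of -0.29 e at the reactant end of the path to N8 with a charge of -0.27 e at the transition state.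

How far has the step come at its saddle point? Around the moving hydrogen the calculation has a bond order of 0.44 for H5-N8 and a bond order of 0.45 for H5-C5. H5-N8 has covered 50% of the way to its product bond order, and H5-C5 has covered 53% of the way to its product bond order. On average the two forming and breaking bonds stand at 51% of their change in bond order. The step has a synchronicity of 0.97 at the transition state. The blind forecast that the transition state would be central holds: this is a central transition state.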